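A careful reader starts from the drawing: `CS(=O)(=O)[N:3]=[N+:6]=[N-:8].C[C:7]#[C:4]C(F)F>>CS(=O)(=O)[n:3]1[n:6][n:8][c:7](C)[c:4]1C(F)F`. What stands on the reacting atoms? N3 bears the sulfonyl group, with a methyl group on its sulfur, and N8 is the end atom of the nitrogen chain. C4 bears the difluoromethyl group, and C7 bears a methyl group. Partner A is `CS(=O)(=O)[N:3]=[N+:6]=[N-:8]`, which bears N3, N6 and N8, and partner B is `C[C:7]#[C:4]C(F)F`, which bears C4 and C7. The step drawn here, read from left to right, is a 1,3-dipolar cycloaddition of an azide to an alkyne. Two bonds form, N3-C4 and N8-C7. The drawn product holds a ring of five atoms. C4-C7, drawn as a triple bond in partner B, is a ring bond in the product, and N6-N8 passes from the chain of partner A into that ring.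

What has to be known now? Does the path stop at an intermediate? Do the two new bonds come equally far at the saddle point? Which partner gives electrons? How high is the barrier?

The intermediate comes first, and the path runs in one stage. How long are the new bonds at the saddle point? The optimised structure has 2.18 Å for N3-C4 and 2.16 Å for N8-C7 at the transition state. Does the motion across the saddle point weigh them alike? The structure has a single imaginary frequency of 360i cm-1. In that mode, N3-C4 makes up 26% of the stretching of the two forming bonds in the imaginary mode, and N8-C7 makes up 74% of the stretching of the two forming bonds in the imaginary mode.

Distances leave open how much bonding is present. For that question and the next ones, charges are IAO charges and bond orders are Wiberg bond orders in the IAO basis, at B3LYP-D3(BJ)/def2-SVP. The structure carries a bond order of 0.25 for N3-C4 at the transition state and a bond order of 0.30 for N8-C7. The two forming bonds have made 22% of their change in bond order on average. At the transition state, N8-C7 and N3-C4 are about equally far along, with a synchronicity of 0.94 at the transition state. And the old bonds? The same structure has a bond order of 2.45 for C4-C7 at the transition state and a bond order of 2.13 for N6-N8. Where on the path does this point lie? The saddle point is early.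

Next, the direction of electron flow. Partner B has given up 0.06 e of charge at the transition state, and partner A has taken up 0.06 e of charge at the transition state. The frontier orbitals bear on this too: the gap from the HOMO of partner B to the LUMO of partner A at B3LYP-D3(BJ)/def2-SVP, 5.7 eV, is smaller than the gap from the HOMO of partner A to the LUMO of partner B at B3LYP-D3(BJ)/def2-SVP, 8.5 eV.

Only the energies remain. Here the level is ωB97M-V/def2-TZVP//B3LYP-D3(BJ)/def2-SVP in the gas phase, energies are told in electronic energy and a barrier is measured from the complex of the two partners, save where something else is named. To reach the saddle point, the complex has to cross a 24.0 kcal/mol barrier in electronic energy above the complex of the two partners at ωB97M-V/def2-TZVP//B3LYP-D3(BJ)/def2-SVP in the gas phase. And where does the step end? The calculation arrives at a -59.7 kcal/mol reaction energy in electronic energy between the minima at the two ends of the path at ωB97M-V/def2-TZVP//B3LYP-D3(BJ)/def2-SVP in the gas phase.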